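Which bonds change between the named atoms in `[H]/[N:3]=[C:7]1\CC1C.N[CH:6]=O>>CC1C[CH:7]1[NH:3][C:6](N)=O`, and how high is the barrier of this step? In the imine `[H]/[N:3]=[C:7]1\CC1C`, N3 carries one hydrogen and is doubly bonded to C7, a carbon of a three-membered ring whose two other members are a methylene carbon and a carbon bearing a methyl group; in formamide `N[CH:6]=O`, C6 carries H6, a doubly bonded oxygen and an amino group. A carbon-hydrogen bond forms, a carbon-nitrogen bond forms, a carbon-hydrogen bond breaks and a carbon-nitrogen double bond becomes a single bond: this pattern the step shares with the other members of its class, steps that start from two molecules, all from a public data set, all recomputed alike. In the steps of one class the same bonds change and the same ones share an atom; the members have at most 9 non-hydrogen atoms. Two neutral molecules meet here, and one neutral molecule leaves. H6 passes from C6 to C7: C6-H6 breaks and C7-H6 forms. C6 joins the imine nitrogen: N3-C6 forms in the same step, and C7-N3 drops to a single bond. At the saddle point C7, N3, C6 and H6 make up a ring of four atoms. The product `CC1C[CH:7]1[NH:3][C:6](N)=O` is a urea: C6 now bears N3, its oxygen and its amino group; N3 bears C7, C6 and one hydrogen; and C7, a saturated ring carbon, bears the former H6 and N3. Both barriers are electronic energies in the gas phase, counted from the separated molecules, on geometries from B3LYP-D3(BJ)/def2-SVP. +3.1 kcal/mol: by so much this step's barrier moves from B3LYP-D3(BJ)/def2-SVP, 61.7 kcal/mol, to ωB97M-V/def2-TZVP, 64.8 kcal/mol. The class's own record, 32 steps computed alike: a median move of +4.4 kcal/mol, eight of ten from +3.1 kcal/mol to +6.6 kcal/mol: this step lies at the lower edge of that span. For a next step of this class computed alike, add the class's median to its barrier at B3LYP-D3(BJ)/def2-SVP and allow 2.2 kcal/mol either way for the barrier at ωB97M-V/def2-TZVP: the sum lay that near in eight of ten or more of the steps counted. Left as it stands, this step's 61.7 kcal/mol at B3LYP-D3(BJ)/def2-SVP lies 3.1 kcal/mol from its barrier at ωB97M-V/def2-TZVP; the class's median added gives a sum of 66.1 kcal/mol, 1.3 kcal/mol away: within the allowance. This step is itself among the 32 steps counted.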